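`C[CH:7]=[C:3](O)O.C/[CH:6]=[N:9]/O`

The bonds that have to change, C6-C7, N9-C3, C3-C7 and C6-N9, all stand in this reaction: `C[CH:7]=[C:3](O)O.C/[CH:6]=[N:9]/O>>C[CH:7]1[C:3](O)(O)[N:9](O)[CH:6]1C`. The bonds that change in this step: a carbon-carbon bond forms, a carbon-nitrogen bond forms, a carbon-carbon double bond becomes a single bond and a carbon-nitrogen double bond becomes a single bond; the members of its class, steps that start from two molecules, drawn from a public data set and recomputed here, share this pattern. Membership goes by the changing bonds and by which of them share an atom, not by what else the molecules bear; the largest member has 10 non-hydrogen atoms. One molecule, `C[CH:7]=[C:3](O)O`, is a propene with two hydroxyl groups on one end of its double bond. That end is C3, which has no hydrogen; the other end, C7, carries one hydrogen and the methyl group. The second molecule, `C/[CH:6]=[N:9]/O`, is the oxime of acetaldehyde. Its carbon, C6, carries one hydrogen and a methyl group, and its nitrogen, N9, carries the hydroxyl group. Each molecule brings one double bond, and the two double bonds meet end to end. C6-C7 forms between the two carbons that carry methyl groups, and N9-C3 forms between the oxime nitrogen and the carbon with the two hydroxyl groups. C3-C7 drops to a single bond, and C6-N9 drops to a single bond. The product, `C[CH:6]1[CH:7](C)[C:3](O)(O)[N:9]1O`, contains a new four-membered ring of C3, C7, C6 and N9, one nitrogen and three carbons. C3 now bears two oxygens and two ring neighbours, and N9 has three single bonds, to C3, C6 and its oxygen. Geometries from B3LYP-D3(BJ)/def2-SVP; on them electronic energies in the gas phase, barriers from the separated molecules. -7.6 kcal/mol: by so much this step's barrier moves from B3LYP/def2-SVP, 56.2 kcal/mol, to B3LYP-D3(BJ)/def2-SVP, 48.6 kcal/mol. Its class, 85 steps computed alike, has a median of -7.2 kcal/mol for that change, with eight of ten from -8.4 kcal/mol to -5.9 kcal/mol: this step lies inside that span. For a next step computed alike expect the barrier at B3LYP-D3(BJ)/def2-SVP within 1.3 kcal/mol of its barrier at B3LYP/def2-SVP plus the class's median: the sum lay that near in eight of ten or more of the steps counted. This step's own two misses: 7.6 kcal/mol with nothing added, 0.4 kcal/mol with the median added (49.0 kcal/mol against 48.6 kcal/mol); the second is within the allowance. This step is itself among the 85 steps counted.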